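`[H]/[N:8]=[C:5](\C)C(=C)[C:9](=O)[CH3:2]`

Start with what sits on each reacting atom. C5 is an imine carbon: it carries one methyl group, a double bond to N8, and the carbon that bears the methylene end. N8 carries a hydrogen and nothing else. C9 is a ketone carbon, with its oxygen, the methyl carbon C2, and that same methylene-bearing carbon, which links it to C5. The step as drawn is `[H]/[N:8]=[C:5](\C)C(=C)[C:9](=O)[CH3:2]>>C=C1[C:9](=O)[NH:8][C:5]1(C)[CH3:2]`. Comparing the two sides, C2-C9 breaks, C9-N8 forms, C2-C5 forms, and C5-N8 drops to a single bond. So the methyl carbon C2 leaves C9 and ends up on C5, which then carries two methyl groups. The product has a ring of four atoms, made up of C5, N8, C9 and the methylene-bearing carbon.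

From these structures one would expect N8 to attack C9 with ease, because the short chain should hold the two close. The forecaster reasoned that C9-N8 would change before C2-C9. It judged that a methyl group would be a very poor migrating group, with no lone pair or pi system to support a bridged arrangement. The forecaster concluded that the transfer between two carbons would cost a great deal and that the barrier would be very high. The transition state was expected to lie late, where that transfer would be under way. The path should then show two stages passing through its single saddle point.

From here on, energies are given in electronic energy at B3LYP-D3(BJ)/def2-SVP in the gas phase, unless something else is named, and a barrier is counted from the minimum at the reactant end of the path. Also, the charges are IAO charges and the bond orders are of Wiberg's kind, in the IAO basis.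

Take N8, C9 and C2: at 25% of the stretch of the path in which the bonds change the electronic energy at B3LYP-D3(BJ)/def2-SVP in the gas phase is 62.9 kcal/mol above the minimum at the reactant end of the path, with C2-C5 at 2.69 Å (bond order 0.01), C9-N8 at 1.91 Å (0.31), C2-C9 at 1.94 Å (0.73).

Where does the transition state lie? The transition state lies at 51% of the stretch of the path in which the bonds change. As for its position, the blind forecast that the transition state would be late does not hold: the three forming and breaking bonds have made 50% of their change in bond order at the transition state, on average: by that measure (under 40% early, over 60% late) it is central; where it lies on the way, in per cent of the stretch, is another measure.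

The climb comes out as a barrier in electronic energy above the minimum at the reactant end of the path at ωB97M-V/def2-TZVP//B3LYP-D3(BJ)/def2-SVP in the gas phase that comes to 96.2 kcal/mol. Beside it stands a barrier in electronic energy above the minimum at the reactant end of the path at B3LYP-D3(BJ)/def2-SVP in the gas phase that comes to 91.1 kcal/mol. For the height of the saddle, the blind forecast of 55.0 kcal/mol for the barrier in electronic energy above the minimum at the reactant end of the path at B3LYP-D3(BJ)/def2-SVP in the gas phase lies 36.1 kcal/mol under the calculated value.

Do the bonds change together or one after the other? Along the path C2-C5 lags behind C2-C9. On the sequence at C9, the blind forecast that C9-N8 would change before C2-C9 along the path stays open: the calculation does not settle it. The forecast that the path would run in two stages does not hold: along the path the bonds change in one stage.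

Now look at C2-C5 again, with C9-N8 and C2-C9 beside it: at 100% of the stretch of the path in which the bonds change the electronic energy at B3LYP-D3(BJ)/def2-SVP in the gas phase is 30.6 kcal/mol above the minimum at the reactant end of the path, with C2-C5 at 1.81 Å (bond order 0.91), C9-N8 at 1.41 Å (1.09), C2-C9 at 2.62 Å (0.01). At 100% of that stretch the path is not yet at its end: the energy there lies 36.6 kcal/mol above the minimum at the product end of the path. For the whole step the calculation puts a -6.0 kcal/mol reaction energy in electronic energy between the minima at the two ends of the path at B3LYP-D3(BJ)/def2-SVP in the gas phase.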